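The forecaster could see the drawn structures, the list of bonds that change, and the level and medium of the calculation; it could see no energy, no optimised distance and no bond order. The reactant `[H]/N=[N:2]\[O:5][CH2:9]/[CH:7]=N/[H]` carries a diazenyl group on O5, a methylene carbon C9 next to that oxygen, and an imine carbon C7 next to C9. The products are `[O:5]=[CH2:9]` and `[H]/N=[N:2]/[CH:7]=N/[H]`. Reading one side against the other, C7-N2 forms, while C9-C7 breaks and O5-N2 breaks, and the drawn bond between C9 and O5 becomes the double bond of the carbonyl fragment. The atoms N2, O5, C9 and C7 are linked in sequence in the reactant, so the new bond closes them into a loop.

From this the forecaster reasoned that a four-centre shift offers the electrons no smooth cyclic route. It reasoned that the barrier should therefore be considerable despite a favourable exchange of bonds. The forecaster argued that some features would soften this. It thought that the imine carbon would pair naturally with the lone pair on N2, and it thought that the departing carbonyl fragment would need no build-up of charge. The nitrogen-oxygen bond was expected to be weak and to lengthen readily. Weighing these points, the forecaster concluded that the saddle point should lie midway along the path. It pictured the nitrogen-oxygen distance as stretched yet still within bonding range, and it pictured the new carbon-nitrogen contact as partly made.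

The geometry comes first in the calculation. In the reactant minimum the two bonds that are to be given up appear as O5-N2 at 1.41 Å at the reactant end of the path and C9-C7 at 1.51 Å. At the saddle point, where the reacting atoms form a ring of four atoms, the optimised structure has C7-N2 at 2.03 Å at the transition state. The forecast of 2.05 Å for C7-N2 was 0.02 Å too long, which counts as a hit. The same structure shows O5-N2 at 2.05 Å. Regarding that distance, the forecast of 1.85 Å for O5-N2 was 0.20 Å too short. The third changing bond is found as C9-C7 at 1.88 Å.

How far each bond has come is a question of bond order. A definition is needed here: by bond order is meant the Wiberg bond order in the IAO basis, by charge the IAO charge, at B3LYP-D3(BJ)/def2-SVP. On that measure, O5-N2 stands at 71% of its change in bond order at the transition state, whereas C7-N2 stands at 38% of its change in bond order. For the carbon-carbon bond, C9-C7 stands at 47% of its change in bond order. On average the three forming and breaking bonds stand at 52% of their change in bond order. As to where the saddle point lies on the path, the blind forecast that the transition state would be central holds: the transition state is central.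

There remains the energy, and its convention has to be fixed beforehand: energies are given in electronic energy at ωB97M-V/def2-TZVP//B3LYP-D3(BJ)/def2-SVP in the gas phase, unless something else is named, and a barrier is counted from the minimum at the reactant end of the path. The two ends of the path are separated by a reaction energy of -4.6 kcal/mol in electronic energy between the minima at the two ends of the path at ωB97M-V/def2-TZVP//B3LYP-D3(BJ)/def2-SVP in the gas phase. For the climb to the saddle point, the barrier in electronic energy above the minimum at the reactant end of the path in the gas phase, always with the saddle point and the minima on both sides as optimised at B3LYP-D3(BJ)/def2-SVP, comes to 63.4 kcal/mol at B3LYP-D3(BJ)/def2-SVP, 71.4 kcal/mol at M06-2X/def2-TZVP and 71.4 kcal/mol at ωB97M-V/def2-TZVP. The blind forecast of 44.0 kcal/mol for the barrier in electronic energy above the minimum at the reactant end of the path at ωB97M-V/def2-TZVP//B3LYP-D3(BJ)/def2-SVP in the gas phase was 27.4 kcal/mol too low.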